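`C[CH2:7][OH:3].CC(C)[N:8]=[CH2:5]`

What does replacing the isopropyl group on N8 by a (methoxycarbonyl)methyl group do to the transfer of two hydrogens from an alcohol to an imine?

In `[CH2:5]=[N:8]C(C)C` the imine nitrogen N8 carries the isopropyl group, and in `[CH2:5]=[N:8]CC(=O)OC` it carries the (methoxycarbonyl)methyl group. C5, at the other end of the double bond, carries only hydrogens. The alcohol `C[CH2:7][OH:3]` brings H7 on C7 and H3 on O3. The isopropyl member runs as `C[CH2:7][OH:3].CC(C)[N:8]=[CH2:5]>>C[CH:7]=[O:3].CC(C)[NH:8][CH3:5]`. H7-C5 and H3-N8 form, and H7-C7 and O3-H3 break. C7-O3 rises to a double bond and C5-N8 drops to a single bond. The varied group therefore stands on an atom that gains a bond, directly beside C5.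

From the structures, the forecaster reasoned that the isopropyl group would push density into the imine and make C5 a poorer hydride acceptor. It reasoned that the ester would draw density away through the methylene and make C5 a better acceptor for H7. The forecaster expected the less basic nitrogen to count against the (methoxycarbonyl)methyl member; it judged proton movement cheap beside hydride movement. The forecaster expected the (methoxycarbonyl)methyl member to have the lower barrier; it also guessed the size of the gap, and it reasoned that the one carbon between the ester and N8 would limit that gap.

What follows is electronic energy at ωB97M-V/def2-TZVP on geometries from B3LYP-D3(BJ)/def2-SVP in the gas phase, with each barrier counted from the separated molecules, wherever nothing else is named. The blind forecast that the (methoxycarbonyl)methyl member would have the lower barrier holds: the barrier in electronic energy above the separated molecules at ωB97M-V/def2-TZVP//B3LYP-D3(BJ)/def2-SVP in the gas phase for the isopropyl member, 28.7 kcal/mol, is higher than that for the (methoxycarbonyl)methyl member, 25.9 kcal/mol. In the calculation, the barrier in electronic energy above the separated molecules at ωB97M-V/def2-TZVP//B3LYP-D3(BJ)/def2-SVP in the gas phase of the (methoxycarbonyl)methyl member lies 2.8 kcal/mol below that of the isopropyl member. As for the size of that gap, the blind forecast of 2.0 kcal/mol for the gap by which the (methoxycarbonyl)methyl member would lie below the other, both barriers taken in electronic energy above the separated molecules at ωB97M-V/def2-TZVP//B3LYP-D3(BJ)/def2-SVP in the gas phase, came out 0.8 kcal/mol too small, which counts as a hit.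

The charges are IAO charges and the bond orders are of Wiberg's kind, in the IAO basis, at B3LYP-D3(BJ)/def2-SVP. The group stands on N8. The bond that hands H3 to N8 is O3-H3. At the saddle points, O3-H3 stands at 64% of its change in bond order at the transition state of the isopropyl member, and O3-H3 stands at 59% of its change in bond order at the transition state of the (methoxycarbonyl)methyl member. At the transition state of the isopropyl member, O3-H3 and H3-N8 are about equally far along, and at the transition state of the (methoxycarbonyl)methyl member, O3-H3 and H3-N8 are about equally far along.

The other hydrogen is H7, which passes from C7 to C5. At the transition state of the isopropyl member, H3-N8 is further along than H7-C5, and at the transition state of the (methoxycarbonyl)methyl member, H3-N8 is further along than H7-C5. H7-C7 and H7-C5 are about equally far along at the transition state of the isopropyl member, and H7-C7 and H7-C5 are about equally far along at the transition state of the (methoxycarbonyl)methyl member. Set side by side, the two members are about the same in the share of its change in bond order that H7-C5 has made, the share of its change in bond order that H3-N8 has made, the share of its change in bond order that H7-C7 has made, the charge on H7, the charge on C7, the charge on O3, the charge on H3, the charge on C5 and the charge on N8, all at the transition state. As for position along the path, the transition state is central in both members.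

Now the end of the step. The reaction energy in electronic energy between the separate, relaxed molecules of the two sides at ωB97M-V/def2-TZVP//B3LYP-D3(BJ)/def2-SVP in the gas phase for the isopropyl member, -7.8 kcal/mol, is higher than that for the (methoxycarbonyl)methyl member, -12.1 kcal/mol. For comparison with the barriers above, the barrier in electronic energy above the separated molecules at B3LYP-D3(BJ)/def2-SVP in the gas phase for the (methoxycarbonyl)methyl member, 14.1 kcal/mol, is lower than that for the isopropyl member, 17.3 kcal/mol.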